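Student: Which bonds does each of the four paths make, and how high does each barrier come out?

Start with the two molecules as drawn. The furan `Cl[c:3]1o[cH:7][cH:4][cH:8]1` is a ring of five atoms with one oxygen. C3 and C7 are the two carbons next to that oxygen; C3 carries a chlorine, C7 a hydrogen. The alkene `N#C/[CH:5]=[CH:6]/Cl` has the cyano group on C5 and a chlorine on C6, on opposite sides of the double bond. In every path the two ends of the furan bond to the two alkene carbons, and the product is a bicycle with an oxygen bridge.

The fork lies in the pairing. In the two meta paths C3-C6 forms and C7-C5 forms, so the two chlorine-bearing carbons become neighbours, as in `N#C[C@@H:5]1[C@@H:6](Cl)[C@:3]2(Cl)[CH:8]=[CH:4][C@H:7]1O2`. In the two ortho paths C3-C5 forms and C7-C6 forms, as in `N#C[C@H]1[C@H](Cl)[C@@H]2C=C[C@@]1(Cl)O2`. Each pairing comes in an endo and an exo version, which gives four paths.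

From the structures alone, the forecaster reasoned that the chlorine on C3 would make C7 the nucleophilic end of the furan. It reasoned that the cyano group on C5 would make C6 the electrophilic end of the alkene. The ortho pairing should then join the two best-matched carbons, while the meta pairing would put two chlorines on adjacent forming centres. The forecaster thought that the slim cyano group would sit well in the endo arrangement, and it expected this effect to be smaller than that of the pairing.

Now follow each path to its saddle point, where the reacting atoms form a ring of six atoms. On the meaning of the percentages that follow, bond orders are Wiberg bond orders in the IAO basis, at B3LYP-D3(BJ)/def2-SVP. For endo meta, C3-C6 at the transition state of the endo meta path, 2.09 Å, is shorter than C7-C5, 2.17 Å; there C3-C6 has made 48% of its change in bond order at the transition state of the endo meta path, and C7-C5 has made 43% of its change in bond order. Turning to exo ortho, C3-C5 at the transition state of the exo ortho path, 2.44 Å, is longer than C7-C6, 1.93 Å. In bond order, C3-C5 has made 29% of its change in bond order at the transition state of the exo ortho path and C7-C6 has made 57% of its change in bond order; the calculation finds that C7-C6 is further along than C3-C5 at the transition state of the exo ortho path. For exo meta, C7-C5 at the transition state of the exo meta path, 2.24 Å, is longer than C3-C6, 2.02 Å, while C3-C6 has made 51% of its change in bond order at the transition state of the exo meta path and C7-C5 has made 39% of its change in bond order. For endo ortho, C3-C5 at the transition state of the endo ortho path, 2.27 Å, is longer than C7-C6, 1.99 Å, and C3-C5 has made 36% of its change in bond order at the transition state of the endo ortho path while C7-C6 has made 54% of its change in bond order. As for the position along the path, the transition state is central in all four paths.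

Now the energies. A word on convention: barriers are counted from the separated molecules; unless something else is named they are given in electronic energy, in the gas phase, at ωB97M-V/def2-TZVP//B3LYP-D3(BJ)/def2-SVP. Concerning the order of the four barriers, the blind forecast that the barriers would rise in the order the endo ortho path, the exo ortho path, the endo meta path and the exo meta path stays open: the calculation does not settle it: in rising order of the barrier in electronic energy above the separated molecules at ωB97M-V/def2-TZVP//B3LYP-D3(BJ)/def2-SVP in the gas phase: the endo ortho path, 20.0 kcal/mol, and the exo meta path, 20.1 kcal/mol, and the endo meta path, 21.0 kcal/mol, and the exo ortho path, 21.0 kcal/mol, about the same. The four values span a range of 1.0 kcal/mol between the lowest and the highest value of the barrier in electronic energy above the separated molecules at ωB97M-V/def2-TZVP//B3LYP-D3(BJ)/def2-SVP in the gas phase in the series. For the two ortho and meta paths named at the start of that row, the barrier in electronic energy above the separated molecules at ωB97M-V/def2-TZVP//B3LYP-D3(BJ)/def2-SVP in the gas phase of the endo ortho path and that of the exo meta path lie 0.1 kcal/mol apart, which counts as about the same. On the question of a winner, the endo ortho path and the exo meta path lie too close to name a winner.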